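`C[C:11]1=[CH:2][C@H:3]2[CH2:10][CH2:8][C@@H:9]1[C:7](C#N)=[C:1]2C#N`

Study notes, bicyclic cage losing its bridge. C3 and C9 are the two bridgeheads, each with one hydrogen. C9 sits next to C11, which carries the methyl group, and next to C7, which carries a cyano group. C3 sits next to C1, which carries the second cyano group, and next to C2, which carries only hydrogen. C2-C11 is drawn double, and so is C7-C1. C10 and C8 are the two methylene carbons of the saturated bridge, joined to C3 and C9 respectively.

The step as drawn: `C[C:11]1=[CH:2][C@H:3]2[CH2:10][CH2:8][C@@H:9]1[C:7](C#N)=[C:1]2C#N>>C[c:11]1[cH:2][cH:3][c:1](C#N)[c:7](C#N)[cH:9]1.[CH2:10]=[CH2:8]`.

The step drawn here, read from left to right, is a retro-Diels-Alder loss of an alkene from a bicyclooctadiene to an arene.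

C3-C10 and C9-C8 break, and C8-C10 rises to a double bond. C11, C2, C3, C1, C7 and C9 end up in the arene ring, which keeps the methyl group and both cyano groups.

The forecaster reasoned that each bridgehead has one cyano-bearing neighbour and one link toward the methyl group, so neither bond should lead. From the structures one would expect both bonds to lengthen in step through a single transition state with no intermediate. The forecaster judged that stretching two sigma bonds would be needed before the new ring could help, and expected a transition state near the middle of the path. The rigid cage should push the barrier up, while the arene product and the cyano groups should bring it down relative to an unsubstituted case.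

Now the path. Energies are given in electronic energy at B3LYP-D3(BJ)/def2-SVP in the gas phase and a barrier is counted from the minimum at the reactant end of the path, unless something else is named. Bond orders are Wiberg bond orders in the IAO basis.

Look at the bridgeheads C3 and C9: at 1% of the stretch of the path in which the bonds change, the electronic energy at B3LYP-D3(BJ)/def2-SVP in the gas phase is 5.8 kcal/mol above the minimum at the reactant end of the path, with C3-C10 at 1.68 Å (bond order 0.90), C9-C8 at 1.66 Å (0.91).

Where does the transition state lie? The blind forecast that the transition state would be central holds: early or late is judged here by the bond orders: on average the two breaking bonds have come 52% of their way at the transition state (early under 40%, late over 60%), which makes it central; the place on the way, in per cent of the stretch, is a second measure.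

Do C3-C10 and C9-C8 change together or one after the other? The blind forecast that the two bonds would change together along the path holds: along the path C3-C10 and C9-C8 change together.

The forecast that the path would run in one stage holds: the path has a single stage.

Next point, same two bonds, C3-C10 and C9-C8: at 46% of the stretch of the path in which the bonds change, the electronic energy at B3LYP-D3(BJ)/def2-SVP in the gas phase is 31.0 kcal/mol above the minimum at the reactant end of the path, with C3-C10 at 2.13 Å (bond order 0.45), C9-C8 at 2.10 Å (0.46).

The path goes on beyond the point at 46% of that stretch: the energy there is still 30.9 kcal/mol above the minimum at the product end of the path. The step as a whole has a 0.1 kcal/mol reaction energy at B3LYP-D3(BJ)/def2-SVP in the gas phase, in electronic energy, between the minima at the two ends of the path.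

How high is the climb? The calculation gives a 36.9 kcal/mol barrier at ωB97M-V/def2-TZVP//B3LYP-D3(BJ)/def2-SVP in the gas phase, in electronic energy, above the minimum at the reactant end of the path. The path itself carries a 31.0 kcal/mol barrier at B3LYP-D3(BJ)/def2-SVP in the gas phase, in electronic energy, above the minimum at the reactant end of the path. The blind forecast of 38.0 kcal/mol for the barrier in electronic energy above the minimum at the reactant end of the path at B3LYP-D3(BJ)/def2-SVP in the gas phase proved 7.0 kcal/mol too high.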